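`N#Cc1ccc(-[n:5]2[n:1][n:3][c:6](-c3ccccc3)[n:2]2)cc1`

The groups on the reacting atoms are two benzene rings: a plain phenyl group stands on C6, and on N5 stands a phenyl ring with a cyano group para to N5. The step as drawn is `N#Cc1ccc(-[n:5]2[n:1][n:3][c:6](-c3ccccc3)[n:2]2)cc1>>N#Cc1ccc([N-:5][N+:2]#[C:6]c2ccccc2)cc1.[N:1]#[N:3]`.

The step drawn here, read from left to right, is a loss of dinitrogen from a 2-substituted tetrazole to a nitrile imine.

The left side holds one neutral molecule, `N#Cc1ccc(-[n:5]2[n:1][n:3][c:6](-c3ccccc3)[n:2]2)cc1`, built round a five-membered ring of four nitrogen atoms and one carbon atom. Read round the ring, N5 is bonded to N1, N1 to N3, N3 to C6, C6 to N2 and N2 back to N5. N5 is the one ring nitrogen with a substituent; N1, N3 and N2 carry none, and C6 carries its phenyl group and no hydrogen. Two bonds break, N5-N1 and C6-N3, and these are the two ring bonds that hold the neighbouring pair N1 and N3 to the rest of the ring. No pair of atoms that stands unbonded on the left side is bonded on the right side. The right side holds two molecules. One is dinitrogen, `[N:1]#[N:3]`, consisting of N1 and N3, and N1-N3 is drawn there as a triple bond. The other, `N#Cc1ccc([N-:5][N+:2]#[C:6]c2ccccc2)cc1`, is an open chain in which N5 bears the cyano-substituted ring, N2 stands between N5 and C6, and C6 bears the phenyl group. C6-N2 is drawn in it as a triple bond. The chain has a negative formal charge on N5 and a positive formal charge on N2, and the molecule as a whole is neutral. N5 has two bonded neighbours on the right side, the ring carbon of its substituent and N2, and C6 likewise has two, N2 and the ring carbon of the phenyl group.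

Reaction energies are differences between the separate, relaxed molecules of the two sides; the two levels differ in how the energy is computed, not in the structures: the geometries are those of B3LYP-D3(BJ)/def2-SVP; electronic energies in the gas phase are used throughout. At B3LYP/def2-SVP this step's reaction energy is 13.9 kcal/mol; at B3LYP-D3(BJ)/def2-SVP it is 18.3 kcal/mol; that is a shift of +4.4 kcal/mol. Over 274 counted steps of this class, the same change of level shifts the reaction energy by +3.6 kcal/mol in the median, by +2.9 kcal/mol to +4.3 kcal/mol in eight of ten; this step, one of those counted, lies over that span. As to a further step of the class, the estimate of the reaction energy at B3LYP-D3(BJ)/def2-SVP is the value at B3LYP/def2-SVP plus 3.6 kcal/mol, usually to within 0.7 kcal/mol, as far as that span reaches from the median; that margin is on the change of level alone. On this step: 13.9 kcal/mol plus 3.6 kcal/mol gives 17.5 kcal/mol, where B3LYP-D3(BJ)/def2-SVP gives 18.3 kcal/mol; the two values lie 0.8 kcal/mol apart, outside the margin.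

How often such an estimate holds was counted on some computed cases of the class; for further cases it may hold less often.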